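In `[CH2:1]=[N+:8]=[N-:2].CC(C)(C)[CH:4]=[C:7](C)C>>CC(C)(C)[C@@H:4]1[CH2:1][N:8]=[N:2][C:7]1(C)C`, C1 is the methylene end of the diazo unit and carries two hydrogens, N2 is its terminal nitrogen, and N8 stands between them. C4 carries a tert-butyl group and one hydrogen, and C7 carries two methyl groups. Neither alkene carbon bears a heteroatom. In the drawing, N2 has the formal negative charge and N8 the formal positive charge, and the product has no formal charge. The step drawn here, read from left to right, is a 1,3-dipolar cycloaddition of a diazo compound to an alkene. Partner A is `[CH2:1]=[N+:8]=[N-:2]`, which bears C1, N2 and N8, and partner B is `C[C:7](C)=[CH:4]C(C)(C)C`, which bears C4 and C7. Two bonds form, C1-C4 and N2-C7. The product is a ring of five atoms, with the tert-butyl group on the ring carbon next to C1 and the two methyl groups on the ring carbon next to N2. C1-N8 drops to a single bond and C4-C7 drops to a single bond.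

The forecaster reasoned that the diazo compound would act as a nucleophilic dipole. It expected a poor electronic match with an unactivated, electron-rich alkene. Three alkyl groups on the alkene should add to the barrier at both forming bonds. The dipole carbon was expected to attack C4, the less substituted alkene carbon, and to make the stronger bonding interaction. The forecaster reasoned that C1-C4 should therefore be the shorter contact. The nitrogen end should stay at a longer distance from the fully substituted C7. The forecaster concluded that C1-C4 would be ahead of N2-C7 at the transition state.

How long are the two forming bonds at the saddle point? The calculation locates that point with a single imaginary frequency of 463i cm-1, and the optimised structure has 2.28 Å for C1-C4 and 2.28 Å for N2-C7 at the transition state. The forecast of 2.20 Å for C1-C4 is 0.08 Å shorter than the calculated value and counts as a hit. At the nitrogen end, the forecast of 2.45 Å for N2-C7 is 0.17 Å longer than the calculated value.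

How far have the bonds come there? The bond orders are of Wiberg's kind, in the IAO basis and the charges are IAO charges, at B3LYP-D3(BJ)/def2-SVP. C1-C4 stands at 35% of its change in bond order at the transition state, and N2-C7 stands at 30% of its change in bond order. The two forming bonds have made 33% of their change in bond order on average. The blind forecast that C1-C4 would be further along than N2-C7 at the transition state stays open: the calculation does not settle it. Within the partners, the same structure has a C1-N8 bond order of 1.29 at the transition state, a C4-C7 bond order of 1.53 and an N8-N2 bond order of 2.26. The transition state is early, and the path runs in one stage.

How high is the climb to this point? Here the level is ωB97M-V/def2-TZVP//B3LYP-D3(BJ)/def2-SVP in the gas phase, energies are told in electronic energy and a barrier is measured from the complex of the two partners, save where something else is named. The calculation arrives at a barrier that comes to 24.3 kcal/mol above the complex of the two partners, in electronic energy at ωB97M-V/def2-TZVP//B3LYP-D3(BJ)/def2-SVP in the gas phase. The blind forecast of 17.0 kcal/mol for the barrier in electronic energy above the complex of the two partners at ωB97M-V/def2-TZVP//B3LYP-D3(BJ)/def2-SVP in the gas phase lies 7.3 kcal/mol under the calculated value.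

What does it cost to bend each partner into shape? The electronic distortion energy of partner A at B3LYP-D3(BJ)/def2-SVP in the gas phase, 20.6 kcal/mol, is larger than that of partner B, 9.7 kcal/mol. The 20.6 kcal/mol of electronic energy to distort partner A, the 9.7 kcal/mol of electronic energy to distort partner B and the electronic interaction energy of -14.3 kcal/mol between them add up to the barrier of 16.0 kcal/mol in electronic energy above the separated molecules at B3LYP-D3(BJ)/def2-SVP in the gas phase.

Where does the step end? The ring closes the path with a reaction energy of -33.6 kcal/mol between the minima at the two ends of the path, in electronic energy at ωB97M-V/def2-TZVP//B3LYP-D3(BJ)/def2-SVP in the gas phase.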